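Bonds to make and break in `C[C:8](=[CH2:7])[NH:3][C:6](C)(C)[CH3:1]>>C/[C:8]([CH2:7][CH3:1])=[NH+:3]/[C-:6](C)C`: C1-C7 forms, C6-C1 breaks. A carbon-carbon bond forms, a carbon-carbon bond breaks, a carbon-nitrogen single bond becomes a double bond and a carbon-carbon double bond becomes a single bond: this pattern the step shares with the other members of its class, steps that start from one molecule, all from a public data set, all recomputed at one level. Membership goes by the changing bonds and by which of them share an atom, not by what else the molecule bears; the largest member has 9 non-hydrogen atoms.

Now the drawing, atom by atom. The reactant is an enamine whose nitrogen, N3, carries one hydrogen and joins two carbons. One of them is C8, which bears a methyl group and holds the methylene end C7 by a double bond. The other is C6, the carbon of a tert-butyl group attached to N3; it bears two methyl groups besides the methyl carbon C1. Worth tracing for later: C7, C8, N3, C6 and C1 form a chain of five atoms, with C7 and C1 at its two ends. C7 has two hydrogens and C1 has three. In the product, the new C1-C7 bond makes an ethyl group on C8, with C7 as its methylene and C1 as its methyl end. C8-C7 drops to a single bond, and C8 now bears that ethyl group, its methyl group and a double bond to N3. N3 keeps its hydrogen and carries a formal positive charge. C6 bears two methyl groups and a formal negative charge.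

The two barriers told here count from the minimum at the reactant end of the path; in this class one molecule passes through the saddle point; all at B3LYP-D3(BJ)/def2-SVP in the gas phase, the geometries and harmonic frequencies too. Zero-point energy is what a molecule's vibrations keep at absolute zero; a barrier takes in its change from starting point to saddle point. This step's barrier: 75.1 kcal/mol in electronic energy, 72.6 kcal/mol with zero-point energy; the correction is -2.5 kcal/mol. 36 steps counted for the class: a median correction of -2.8 kcal/mol, four in five between -3.6 kcal/mol and -1.4 kcal/mol; this step's correction lies inside that range. An estimate for a further step of the class: its electronic barrier with 2.8 kcal/mol taken off, give or take 1.4 kcal/mol; at least four counted steps in five bear that out. The rule's answer for this step is 72.3 kcal/mol, the calculated barrier 72.6 kcal/mol; they part by 0.3 kcal/mol: inside the margin.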